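The bonds to make and break, read off `Br[C:3]#[N+:9][O-:5].N#CC/[N:6]=[CH:8]/c1ccccc1>>N#CC[N:6]1[C:3](Br)=[N:9][O:5][C@H:8]1c1ccccc1`: C3-N6 and O5-C8 form, and no bond is cut outright on the drawing.

The step drawn here, read from left to right, is a 1,3-dipolar cycloaddition of a nitrile oxide to an imine.

Taking the two molecules in turn, the nitrile oxide is the chain C3, N9, O5, with a bromine on C3. C3 and N9 are joined by a triple bond, N9 carries the formal plus charge and O5 the formal minus charge. The imine has its double bond between N6 and C8. N6 bears a cyanomethyl group, a methylene carrying a cyano group. C8 bears one hydrogen and a phenyl group, and as drawn the cyanomethyl group and the phenyl group stand trans across that double bond.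

The ends of the two molecules pair up like this: C3 of the nitrile oxide joins N6 of the imine, and O5 joins C8. C3-N9 drops to a double bond and N6-C8 drops to a single bond. The carbon-bromine bond, the cyano group and the phenyl group take no part in any of these changes.

New in the product is a five-membered ring of C3, N9, O5, C8 and N6, closed by the two new bonds, and the formal charges are gone. C3 now bears the bromine and a double bond to N9. N6 is a ring nitrogen that carries the cyanomethyl group. C8 is a stereocentre, drawn in one configuration, with its hydrogen, its phenyl group, O5 and N6.

The geometries come from B3LYP-D3(BJ)/def2-SVP; the barriers, electronic energies in the gas phase, count from the separated molecules. This step's barrier is 14.1 kcal/mol at M06-2X/def2-TZVP and 10.7 kcal/mol at ωB97M-V/def2-TZVP: it moves by -3.4 kcal/mol. That move has a median of -2.5 kcal/mol in its class (57 steps computed alike) and runs from -3.3 kcal/mol to -1.6 kcal/mol in eight of ten: this step lies under the lower end of that span. In eight of ten or more of these steps the class's median, added to the barrier at M06-2X/def2-TZVP, gave the barrier at ωB97M-V/def2-TZVP to within 0.9 kcal/mol: on a next step of the class computed alike allow for that much. On this step itself 14.1 kcal/mol with the median added gives 11.6 kcal/mol, 0.9 kcal/mol from the 10.7 kcal/mol at ωB97M-V/def2-TZVP: within that allowance; that allowance is the span's longer side: a step can lie beyond the nearer end of the span and within the allowance; with nothing added the two barriers lie 3.4 kcal/mol apart; this step is one of the 57 steps counted.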